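The bond to be made in `C[C:2](=[CH2:3])[C-:5](c1cccc([N+](=O)[O-])c1)[N+:6](C)=[CH2:7]>>C[C:2]1=[C:5](c2cccc([N+](=O)[O-])c2)[N:6](C)[CH2:7][CH2:3]1` is C7-C3, and the drawing marks it as the one new sigma bond. No bond is drawn as breaking outright. Three bonds change in order instead: C2-C3 drops to a single bond, N6-C7 drops to a single bond, and C5-C2 rises to a double bond. The chain runs from C3 through C2, C5 and N6 to C7, with methylene ends at C3 and C7. C2 and N6 each carry a methyl group, and C5 carries the aryl ring with its nitro group. C5 bears the formal negative charge and N6 the formal positive charge; in the product both atoms are formally neutral. The product is a five-membered ring with one nitrogen in it.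

As drawn, from left to right, this step is a 1,5-electrocyclisation of a C-vinyl azomethine ylide.

How high is the barrier of this closure? Does the figure move when the kind of energy changes? Does it move when another level is applied to the same structures?

A convention comes before any number: unless something else is named, barriers are counted from the reactant at its lowest located minimum and given in electronic energy, in the gas phase, at ωB97M-V/def2-TZVP//B3LYP-D3(BJ)/def2-SVP. On that footing, the closure has a barrier of 11.0 kcal/mol at ωB97M-V/def2-TZVP//B3LYP-D3(BJ)/def2-SVP in the gas phase, in electronic energy, above the reactant at its lowest located minimum.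

The first term to bring in is the zero-point energy. The saddle point then lies at a barrier of 11.0 kcal/mol at ωB97M-V/def2-TZVP//B3LYP-D3(BJ)/def2-SVP in the gas phase, in electronic energy with zero-point energy, above the reactant at its lowest located minimum.

The enthalpy of activation is the difference in heat content between the saddle point and the reactant, with vibrational, rotational and translational energy and the pressure-volume term included. For this closure the calculation finds a barrier of 10.5 kcal/mol at ωB97M-V/def2-TZVP//B3LYP-D3(BJ)/def2-SVP in the gas phase, in enthalpy, above the reactant at its lowest located minimum.

Next comes a barrier of 11.2 kcal/mol at ωB97M-V/def2-TZVP//B3LYP-D3(BJ)/def2-SVP in the gas phase, in free energy (harmonic, 1 atm), above the reactant at its lowest located minimum. A different treatment of the low modes gives a barrier of 11.3 kcal/mol at ωB97M-V/def2-TZVP//B3LYP-D3(BJ)/def2-SVP in the gas phase, in free energy (low modes after Grimme, 1 atm), above the reactant at its lowest located minimum. The standard state is the remaining choice. With the harmonic modes the closure has a barrier of 11.2 kcal/mol at ωB97M-V/def2-TZVP//B3LYP-D3(BJ)/def2-SVP in the gas phase, in free energy (harmonic, 1 M), above the reactant at its lowest located minimum, and with the Grimme treatment it has a barrier of 11.3 kcal/mol at ωB97M-V/def2-TZVP//B3LYP-D3(BJ)/def2-SVP in the gas phase, in free energy (low modes after Grimme, 1 M), above the reactant at its lowest located minimum.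

The same comparison can be made on the level of the geometries, taking enthalpy as the case: at B3LYP-D3(BJ)/def2-SVP in the gas phase, enthalpy in place of electronic energy moves the barrier, counted from the reactant at its lowest located minimum, by 0.5 kcal/mol: the two values count as about the same.

Now the kind of energy stays fixed and the level varies. Keeping the structures of the saddle point and of the minima on both sides as B3LYP-D3(BJ)/def2-SVP gave them, the barrier in electronic energy above the reactant at its lowest located minimum in the gas phase is 11.7 kcal/mol at B3LYP-D3(BJ)/def2-SVP, 11.4 kcal/mol at PBE0-D3(BJ)/def2-TZVP, 11.8 kcal/mol at ωB97X-D/6-311+G(d,p), 12.0 kcal/mol at ωB97X-D/def2-TZVP and 11.0 kcal/mol at ωB97M-V/def2-TZVP.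

Each of these can be set against the level of the geometries. For the first of the three comparisons, from B3LYP-D3(BJ)/def2-SVP to PBE0-D3(BJ)/def2-TZVP//B3LYP-D3(BJ)/def2-SVP the barrier, counted from the reactant at its lowest located minimum, moves by 0.3 kcal/mol: the two values count as about the same; both barriers are in electronic energy in the gas phase. For the second, from B3LYP-D3(BJ)/def2-SVP to ωB97X-D/6-311+G(d,p)//B3LYP-D3(BJ)/def2-SVP the barrier, counted from the reactant at its lowest located minimum, moves by 0.1 kcal/mol: the two values count as about the same; both barriers are in electronic energy in the gas phase. For the third, from B3LYP-D3(BJ)/def2-SVP to ωB97X-D/def2-TZVP//B3LYP-D3(BJ)/def2-SVP the barrier, counted from the reactant at its lowest located minimum, moves by 0.3 kcal/mol: the two values count as about the same; both barriers are in electronic energy in the gas phase.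

The path ends at the closed ring, `CC1=C(c2cccc([N+](=O)[O-])c2)N(C)CC1`.

The closure has a reaction energy of -46.4 kcal/mol at B3LYP-D3(BJ)/def2-SVP in the gas phase, in electronic energy, between the minima at the two ends of the path.

The closure shows a reaction energy of -52.6 kcal/mol at ωB97M-V/def2-TZVP//B3LYP-D3(BJ)/def2-SVP in the gas phase, in electronic energy, between the minima at the two ends of the path.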